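`CC(C)[c:5]1[cH:2][c:6](N)[n:3][nH:1]1`

Three atoms, N1, C5 and N3, make up the ring of reacting atoms at the saddle point. In the reactant `CC(C)[c:5]1[cH:2][c:6](N)[n:3][nH:1]1` these atoms belong to a five-membered ring: C5 carries the isopropyl group and is bonded to N1 and C2, N1 bears a hydrogen and is bonded to N3, and N3 is bonded to C6, which holds the amino group. C5 and N3 have no bond between them. In the product `CC(C)[C:5]12[N:3]([C:6](N)=[CH:2]1)[NH:1]2` the bond C5-N3 forms, so the five-membered ring is divided into a three-membered ring of C5, N1 and N3 and a four-membered ring of C5, C2, C6 and N3. The drawn double bond now lies between C6 and C2, and C5 has four single bonds. The whole change is `CC(C)[c:5]1[cH:2][c:6](N)[n:3][nH:1]1>>CC(C)[C:5]12[N:3]([C:6](N)=[CH:2]1)[NH:1]2`.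

How high is the barrier of such a ring closure, and how much does the number move when the energy is evaluated with another functional and basis set? For all energies that come next, barriers are counted from the minimum at the reactant end of the path; unless something else is named they are given in electronic energy, in the gas phase, at B3LYP-D3(BJ)/def2-SVP.

The calculation gives a barrier of 98.5 kcal/mol in electronic energy above the minimum at the reactant end of the path at B3LYP-D3(BJ)/def2-SVP in the gas phase. Next stands the same functional with its dispersion term left out, for which the calculation gives a barrier of 98.6 kcal/mol in electronic energy above the minimum at the reactant end of the path at B3LYP/def2-SVP//B3LYP-D3(BJ)/def2-SVP in the gas phase. With the second functional the calculation gives a barrier of 95.8 kcal/mol in electronic energy above the minimum at the reactant end of the path at M06-2X/def2-TZVP//B3LYP-D3(BJ)/def2-SVP in the gas phase. With the third functional it gives a barrier of 93.9 kcal/mol in electronic energy above the minimum at the reactant end of the path at ωB97M-V/def2-TZVP//B3LYP-D3(BJ)/def2-SVP in the gas phase.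

The reaction energies are taken in the same order of levels. The calculation gives a reaction energy of 79.1 kcal/mol in electronic energy between the minima at the two ends of the path at B3LYP-D3(BJ)/def2-SVP in the gas phase. Next comes a reaction energy of 78.9 kcal/mol in electronic energy between the minima at the two ends of the path at B3LYP/def2-SVP//B3LYP-D3(BJ)/def2-SVP in the gas phase. The second functional yields a reaction energy of 73.1 kcal/mol in electronic energy between the minima at the two ends of the path at M06-2X/def2-TZVP//B3LYP-D3(BJ)/def2-SVP in the gas phase. The third functional yields a reaction energy of 73.0 kcal/mol in electronic energy between the minima at the two ends of the path at ωB97M-V/def2-TZVP//B3LYP-D3(BJ)/def2-SVP in the gas phase.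

What remains is the size of each shift of the barrier against the level of the geometry. According to the calculation, at B3LYP-D3(BJ)/def2-SVP, in electronic energy, the D3(BJ) dispersion term moves the barrier, counted from the minimum at the reactant end of the path, by 0.1 kcal/mol, which counts as about the same. For the second functional, going from B3LYP-D3(BJ)/def2-SVP to M06-2X/def2-TZVP//B3LYP-D3(BJ)/def2-SVP, in electronic energy in the gas phase, lowers the barrier, counted from the minimum at the reactant end of the path, by 2.7 kcal/mol. For the third functional, going from B3LYP-D3(BJ)/def2-SVP to ωB97M-V/def2-TZVP//B3LYP-D3(BJ)/def2-SVP, in electronic energy in the gas phase, lowers the barrier, counted from the minimum at the reactant end of the path, by 4.5 kcal/mol.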